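`COc1n[nH:3][cH:9][cH:5]1`

Start with the ring in which the bonds change: at the saddle point the reacting atoms C5, H5 and C9 form a ring of three atoms. What happens inside it? Look at the reactant `COc1n[nH:3][cH:9][cH:5]1`. H5 sits on C5, and C9 is the ring carbon next door, bonded to C5 on one side and to N3 on the other. In the product `COC1=[C+:5][CH2:9][NH:3][N-]1` the hydrogen has changed carbons. The C5-H5 bond breaks and the C9-H5 bond forms, a shift of one hydrogen between two neighbouring atoms. You can read the consequences straight off the drawing. C9 now carries two hydrogens. C5 has none and is drawn with a positive formal charge. The ring nitrogen beside the methoxy-bearing carbon is drawn with a negative one. The methoxy group itself takes no part in the bond changes.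

Now you want an energy, and an energy always belongs to some level. The convention comes once: unless something else is named, an energy here is an electronic energy at B3LYP-D3(BJ)/def2-SVP in the gas phase, and a barrier is counted from the minimum at the reactant end of the path. How high is the saddle point above the reactant minimum? The calculation gives a barrier of 82.8 kcal/mol in electronic energy above the minimum at the reactant end of the path at B3LYP-D3(BJ)/def2-SVP in the gas phase. And where does the path end? For the product side the calculation gives a reaction energy of 79.8 kcal/mol in electronic energy between the minima at the two ends of the path at B3LYP-D3(BJ)/def2-SVP in the gas phase.

How much do these numbers move when the level changes? Take the same functional with its dispersion term left out. The calculation then gives a barrier of 82.9 kcal/mol in electronic energy above the minimum at the reactant end of the path at B3LYP/def2-SVP//B3LYP-D3(BJ)/def2-SVP in the gas phase, along with a reaction energy of 79.8 kcal/mol in electronic energy between the minima at the two ends of the path at B3LYP/def2-SVP//B3LYP-D3(BJ)/def2-SVP in the gas phase. As for the term itself, at B3LYP-D3(BJ)/def2-SVP, in electronic energy, the D3(BJ) dispersion term moves the barrier, counted from the minimum at the reactant end of the path, by 0.0 kcal/mol, which counts as about the same.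

Next you change both the functional and the basis set. What does the barrier come to? Here the calculation gives a barrier of 83.2 kcal/mol in electronic energy above the minimum at the reactant end of the path at M06-2X/def2-TZVP//B3LYP-D3(BJ)/def2-SVP in the gas phase. For the two ends of the path it gives a reaction energy of 82.0 kcal/mol in electronic energy between the minima at the two ends of the path at M06-2X/def2-TZVP//B3LYP-D3(BJ)/def2-SVP in the gas phase. For the barrier, going from B3LYP-D3(BJ)/def2-SVP to M06-2X/def2-TZVP//B3LYP-D3(BJ)/def2-SVP, in electronic energy in the gas phase, moves the barrier, counted from the minimum at the reactant end of the path, by 0.4 kcal/mol, which counts as about the same.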